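`C1COC(/[CH:3]=[CH:8]/[CH2:9][SiH3:5])O1>>C1COC([C@@H:3]([SiH3:5])[CH:8]=[CH2:9])O1`

`FC(F)(F)c1ccc(/[CH:3]=[CH:8]/[CH2:9][SiH3:5])cc1>>FC(F)(F)c1ccc([C@@H:3]([CH:8]=[CH2:9])[SiH3:5])cc1`

Taken from left to right as drawn, each of the two reactions is a 1,3-silyl shift of an allylsilane.

One group separates the two reactions: the substituent on C3. In the 1,3-dioxolan-2-yl member, C3 carries a saturated ring with two oxygens, joined to C3 through the ring carbon that stands between those oxygens. In the 4-(trifluoromethyl)phenyl member, C3 carries a benzene ring, joined through the ring carbon opposite the one bearing the trifluoromethyl group.

On the left-hand side of each reaction, C3 and C8 are doubly bonded, and C9 is a methylene carbon bearing the silyl group through Si5. On the right-hand side, C8 and C9 form a terminal double bond, and C3 is a stereocentre bearing Si5, C8, the varied group and one hydrogen.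

The bond changes are the same for both members. The right-hand side has the new bond Si5-C3, and Si5-C9 is lost. C9-C8 rises to a double bond, and C8-C3 drops to a single bond.

On both sides the varied group stands directly on C3, one of the atoms whose bonds change. The two ring oxygens of the 1,3-dioxolan-2-yl member sit next to the carbon attached to C3. The trifluoromethyl group sits further off, across the benzene ring from C3.

The four reaction energies are electronic energies, computed for the gas phase; either member's reaction energy is a difference between the reactant and the product, each at its lowest located minimum: right-hand side less left-hand side; lower means further towards the negative; at 1.0 kcal/mol or less apart, two reaction energies are too close to call; structures are not part of the comparison: reactants and products are those optimised at B3LYP-D3(BJ)/def2-SVP for both levels.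

The 1,3-dioxolan-2-yl member's reaction energy at B3LYP-D3(BJ)/def2-SVP amounts to -0.1 kcal/mol, the 4-(trifluoromethyl)phenyl member's to 6.5 kcal/mol: a difference of 6.6 kcal/mol, and the 1,3-dioxolan-2-yl member lies lower.

At ωB97M-V/def2-TZVP, 0.4 kcal/mol is computed as the reaction energy of the 1,3-dioxolan-2-yl member, 4.5 kcal/mol as that of the 4-(trifluoromethyl)phenyl member, so that the 1,3-dioxolan-2-yl member lies 4.1 kcal/mol lower.

The difference, the 4-(trifluoromethyl)phenyl member's reaction energy less the 1,3-dioxolan-2-yl member's, is itself a reaction energy: that of a formal exchange, the 4-(trifluoromethyl)phenyl member's reaction run forwards and the 1,3-dioxolan-2-yl member's run backwards.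

The 1,3-dioxolan-2-yl member's reaction energy shifts by +0.5 kcal/mol between B3LYP-D3(BJ)/def2-SVP and ωB97M-V/def2-TZVP; the 4-(trifluoromethyl)phenyl member's shifts by -2.0 kcal/mol; the difference reads +6.6 kcal/mol at B3LYP-D3(BJ)/def2-SVP and +4.1 kcal/mol at ωB97M-V/def2-TZVP and so changes by 2.5 kcal/mol.

From 198 reactions of this class 257 pairs were formed and counted: the median sizes are 0.8 kcal/mol for the shift of a reaction energy and 0.6 kcal/mol for the change of a difference; in eight pairs out of ten the change stays at 1.6 kcal/mol or less; ranking is possible at B3LYP-D3(BJ)/def2-SVP for 145 pairs: at ωB97M-V/def2-TZVP the ranking comes out the same in 99, opposite in none, too close to call in 46; this pair was itself counted for the class.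

On a further pair from this class, carry the difference at B3LYP-D3(BJ)/def2-SVP over unchanged; eight times out of ten the difference at ωB97M-V/def2-TZVP lies within 1.6 kcal/mol of that; the ranking is kept in 99 of 145 ranked pairs; a difference changes by 0.6 kcal/mol in the median, a reaction energy on its own shifts by 0.8 kcal/mol: more, though not twice as much; whether either level is right in itself, these counts do not say.

This pair: a change of 2.5 kcal/mol in the difference, outside the 1.6 kcal/mol that covers eight pairs in ten; at B3LYP-D3(BJ)/def2-SVP as at ωB97M-V/def2-TZVP, the lower reaction energy belongs to the 1,3-dioxolan-2-yl member.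

How often such an estimate holds was counted on some computed cases of the class; for further cases it may hold less often.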